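`C[C:2]#[N+:1][CH2-:4].C1COC([C:5]#[N:9])O1>>C[C:2]1=[N:1][CH2:4][N:9]=[C:5]1C1OCCO1`

`C[C:2]#[N+:1][CH2-:4].COC[C:5]#[N:9]>>COC[C:5]1=[N:9][CH2:4][N:1]=[C:2]1C`

The pair shown is made of two reactions of a single class: from left to right as drawn, a 1,3-dipolar cycloaddition of a nitrile ylide to a cyano group each time.

The one change between the two reactions is the group on C5: the 1,3-dioxolan-2-yl member carries a 1,3-dioxolan-2-yl group there, the methoxymethyl member a methoxymethyl group. On the left-hand side of each reaction stand two molecules: the nitrile ylide, with a methyl group on C2, the central nitrogen N1 and a methylene end C4, and a nitrile whose cyano group is C5 and N9. On the right-hand side stands one neutral molecule carrying a five-membered ring of three carbons and two nitrogens. Around that ring run C2, N1, C4, N9 and C5. In both reactions the right-hand side has two bonds that the left-hand side lacks: C2-C5 and C4-N9. Nothing is lost outright: C5-N9 is a triple bond on the left-hand side and a double bond on the right-hand side, and the carbon-nitrogen triple bond of the ylide likewise ends as a double bond. The changed group is bonded straight to C5 on both sides, so it sits on an atom whose bonds change. In the 1,3-dioxolan-2-yl member the link is the ring carbon between the two oxygens, which lie one atom further off. In the methoxymethyl member the link is a methylene carbon, with the oxygen one atom further off and the methyl beyond it.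

A reaction energy is, for both members, the difference between the separate, relaxed molecules of the two sides, left-hand side subtracted from right-hand side; reactants and products keep the structures optimised at B3LYP-D3(BJ)/def2-SVP, where their harmonic frequencies are computed as well; only the kind of energy changes; level and medium stay B3LYP-D3(BJ)/def2-SVP and the gas phase; lower means further towards the negative; at 1.0 kcal/mol or less apart, two reaction energies are too close to call; the conditions behind a free energy are an ideal gas at 1 atm for each molecule, and 298.15 K; two molecules end as one in both reactions: translation and rotation are given up for vibration, a loss of entropy that the free energy counts and the electronic energy does not. In electronic energy the 1,3-dioxolan-2-yl member shows a reaction energy of -67.9 kcal/mol, the methoxymethyl member one of -64.9 kcal/mol; the difference comes to 3.0 kcal/mol, and the lower value belongs to the 1,3-dioxolan-2-yl member. Taken in free energy, the reaction energy is -48.5 kcal/mol in the 1,3-dioxolan-2-yl member's case and -46.2 kcal/mol in the methoxymethyl member's: the 1,3-dioxolan-2-yl member is lower in reaction energy by 2.3 kcal/mol. The difference, the methoxymethyl member's reaction energy less the 1,3-dioxolan-2-yl member's, is what a formal exchange would cost or give: the methoxymethyl member's reaction forwards together with the 1,3-dioxolan-2-yl member's backwards. From electronic energy to free energy, +19.4 kcal/mol is the shift of the 1,3-dioxolan-2-yl member's reaction energy and +18.7 kcal/mol that of the methoxymethyl member's; the difference reads +3.0 kcal/mol in electronic energy and +2.3 kcal/mol in free energy and so changes by 0.7 kcal/mol. From 30 reactions of this class 38 pairs were formed and counted: this change of the kind of energy shifts a reaction energy by 18.7 kcal/mol and the difference within a pair by 0.7 kcal/mol, median sizes; in eight pairs out of ten the difference changes by at most 1.4 kcal/mol; ranking is possible in electronic energy for 27 pairs: in free energy the ranking comes out the same in 24, opposite in 1, too close to call in 2; that count includes this pair. Looking ahead to the next pair of this class, estimate the difference in free energy by the one in electronic energy; eight times out of ten the two lie within 1.4 kcal/mol; of the 27 ranked pairs the ranking survives in 24; for a single reaction energy the median shift is 18.7 kcal/mol, two times the difference's 0.7 kcal/mol or more; the 1.4 kcal/mol reflects how the differences scatter, not how accurate the harmonic treatment is. The rule, applied to this pair, misses by 0.7 kcal/mol, within the 1.4 kcal/mol allowed; the ranking is the same both times: the 1,3-dioxolan-2-yl member lies lower in electronic energy and in free energy.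

How often such an estimate holds was counted on some computed cases of the class; for further cases it may hold less often.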